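`FC(F)(F)c1ccc([CH2:5][C:2](=[O:1])[N-:4][Cl:9])cc1`

On the nitrogen N4 sit a formal negative charge and a chlorine, Cl9. Next to N4 stands the carbonyl carbon C2 with its oxygen O1. C2 also carries a methylene carbon, C5, and C5 bears a benzene ring with a trifluoromethyl group at the para position. What does the drawing commit us to? The step as drawn is `FC(F)(F)c1ccc([CH2:5][C:2](=[O:1])[N-:4][Cl:9])cc1>>FC(F)(F)c1ccc([CH2:5][N:4]=[C:2]=[O:1])cc1.[Cl-:9]`.

The step drawn here, read from left to right, is a Hofmann rearrangement of an N-haloamide anion to an isocyanate and a halide ion.

Three drawn bonds are at stake: C5-N4 forms, C5-C2 breaks and N4-Cl9 breaks. C2-N4 gains double-bond character. Cl9 ends up as a free chloride ion. What could be expected from these structures alone? The forecaster assumed that the migration and the loss of chloride would run in one concerted step. It reasoned that C5 would migrate readily because the ring could stabilise a partial positive charge there. The forecaster expected the trifluoromethyl group to blunt that help somewhat. The forecaster mistakenly thought that the oxygen O1 should help by accepting charge, whereas O1 already shares the anion's negative charge and gives it up as the isocyanate forms. The forecaster judged that the nitrogen-chlorine bond would be easy to cleave because it was weak and chloride was a good leaving group. For the overall energy, the forecaster reasoned that this weak bond would be traded for a strong carbon-nitrogen bond. The charge should end on a small chloride ion, and the lost stabilisation of the starting anion should cost something. The net change should be clearly exothermic.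

Arguments of this kind still need a number behind them. The first thing to pin down is what is being counted: what follows is electronic energy at ωB97M-V/def2-TZVP on geometries from B3LYP-D3(BJ)/ma-def2-SVP (with p functions on hydrogen) in a conductor-like polarizable continuum model of water wherever nothing else is named, with each barrier counted from the reactant at its lowest located minimum; the geometries were optimised in that medium too.

How high does the step stand, then? The calculation arrives at a barrier in electronic energy above the reactant at its lowest located minimum at ωB97M-V/def2-TZVP//B3LYP-D3(BJ)/ma-def2-SVP (with p functions on hydrogen) in a conductor-like polarizable continuum model of water that comes to 22.2 kcal/mol. The blind forecast of 21.0 kcal/mol for the barrier in electronic energy above the reactant at its lowest located minimum at ωB97M-V/def2-TZVP//B3LYP-D3(BJ)/ma-def2-SVP (with p functions on hydrogen) in a conductor-like polarizable continuum model of water came out 1.2 kcal/mol too low, which counts as a hit.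

A sceptic asks next whether a bare electronic energy is the right quantity to quote. Zero-point energy is the energy of vibration that a molecule keeps even in its lowest vibrational state. Once it is counted, the step stands at a barrier in electronic energy with zero-point energy above the reactant at its lowest located minimum at ωB97M-V/def2-TZVP//B3LYP-D3(BJ)/ma-def2-SVP (with p functions on hydrogen) in a conductor-like polarizable continuum model of water that comes to 20.3 kcal/mol. Enthalpy brings a barrier in enthalpy above the reactant at its lowest located minimum at ωB97M-V/def2-TZVP//B3LYP-D3(BJ)/ma-def2-SVP (with p functions on hydrogen) in a conductor-like polarizable continuum model of water that comes to 20.7 kcal/mol. The free energy comes with a barrier in free energy (harmonic, 1 atm) above the reactant at its lowest located minimum at ωB97M-V/def2-TZVP//B3LYP-D3(BJ)/ma-def2-SVP (with p functions on hydrogen) in a conductor-like polarizable continuum model of water that comes to 19.8 kcal/mol. What of the soft vibrations? Their treatment after Grimme gives a barrier in free energy (low modes after Grimme, 1 atm) above the reactant at its lowest located minimum at ωB97M-V/def2-TZVP//B3LYP-D3(BJ)/ma-def2-SVP (with p functions on hydrogen) in a conductor-like polarizable continuum model of water that comes to 19.8 kcal/mol. And the standard state? The harmonic treatment has a barrier in free energy (harmonic, 1 M) above the reactant at its lowest located minimum at ωB97M-V/def2-TZVP//B3LYP-D3(BJ)/ma-def2-SVP (with p functions on hydrogen) in a conductor-like polarizable continuum model of water that comes to 19.8 kcal/mol. The Grimme treatment has a barrier in free energy (low modes after Grimme, 1 M) above the reactant at its lowest located minimum at ωB97M-V/def2-TZVP//B3LYP-D3(BJ)/ma-def2-SVP (with p functions on hydrogen) in a conductor-like polarizable continuum model of water that comes to 19.8 kcal/mol.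

How much hangs on the level used for the energy? Keeping the structures of the saddle point and of the minima on both sides as B3LYP-D3(BJ)/ma-def2-SVP (with p functions on hydrogen) gave them, the barrier in electronic energy above the reactant at its lowest located minimum in a conductor-like polarizable continuum model of water is 14.7 kcal/mol at B3LYP-D3(BJ)/ma-def2-SVP (with p functions on hydrogen), 22.2 kcal/mol at M06-2X/def2-TZVP, 20.1 kcal/mol at PBE0-D3(BJ)/def2-TZVP and 22.2 kcal/mol at ωB97M-V/def2-TZVP.

What does the surrounding continuum contribute? Three comparisons with the bare molecule answer this. Going from the gas phase to a conductor-like polarizable continuum model of dichloromethane at B3LYP-D3(BJ)/ma-def2-SVP (with p functions on hydrogen), both on the geometries optimised in a conductor-like polarizable continuum model of water, in electronic energy, lowers the barrier, counted from the reactant at its lowest located minimum, by 4.3 kcal/mol. For the second continuum, going from the gas phase to a conductor-like polarizable continuum model of acetonitrile at B3LYP-D3(BJ)/ma-def2-SVP (with p functions on hydrogen), both on the geometries optimised in a conductor-like polarizable continuum model of water, in electronic energy, lowers the barrier, counted from the reactant at its lowest located minimum, by 5.1 kcal/mol. For the third, going from the gas phase to a conductor-like polarizable continuum model of water at B3LYP-D3(BJ)/ma-def2-SVP (with p functions on hydrogen), both on the geometries optimised in a conductor-like polarizable continuum model of water, in electronic energy, lowers the barrier, counted from the reactant at its lowest located minimum, by 5.2 kcal/mol.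

Where does the step lead? The path ends with a reaction energy of -35.4 kcal/mol in electronic energy between the minima at the two ends of the path at ωB97M-V/def2-TZVP//B3LYP-D3(BJ)/ma-def2-SVP (with p functions on hydrogen) in a conductor-like polarizable continuum model of water. The geometry's own level gives a reaction energy of -42.4 kcal/mol in electronic energy between the minima at the two ends of the path at B3LYP-D3(BJ)/ma-def2-SVP (with p functions on hydrogen) in a conductor-like polarizable continuum model of water. The calculation also has a reaction energy of -32.1 kcal/mol in electronic energy between the separate, relaxed molecules of the two sides at ωB97M-V/def2-TZVP//B3LYP-D3(BJ)/ma-def2-SVP (with p functions on hydrogen) in a conductor-like polarizable continuum model of water. The blind forecast of -30.0 kcal/mol for the reaction energy in electronic energy between the separate, relaxed molecules of the two sides at ωB97M-V/def2-TZVP//B3LYP-D3(BJ)/ma-def2-SVP (with p functions on hydrogen) in a conductor-like polarizable continuum model of water came out 2.1 kcal/mol too high.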